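The question: how high is the barrier of the step `c1ccc(O[C:6]([CH:9]=[C:5]=[O:4])=[O:10])cc1.FC(F)C[CH:7]=[O:3]>>FC(F)C[C@@H:7]1[O:10][C:6](Oc2ccccc2)=[CH:9][C:5](=[O:4])[O:3]1`, and what becomes of that number as the kind of energy changes?

C6 carries a phenoxy group and the carbonyl oxygen O10, and it is joined through C9 to the ketene carbon C5, which bears O4. The aldehyde carbon C7 bears O3 and a difluoroethyl chain. As drawn, from left to right, this step is a [4+2] cycloaddition of an alpha-oxoketene with a carbonyl compound to a 1,3-dioxin-4-one. Two bonds form, O10-C7 and C5-O3. C7-O3, C5-C9 and C6-O10 drop to single bonds, and C6-C9 rises to a double bond.

The forecaster reasoned that the ketene would be a reactive cumulene and the aldehyde a small partner, so the closure should come readily. The phenoxy group on C6 should help the bond to O10. The forecaster thought that the difluoroethyl chain would dampen the donor ability of O3 and make C7 a stronger electrophile, so its net effect on the barrier should be small. The forecaster reasoned that two strong carbon-oxygen single bonds and a conjugated ring would repay the lost double bonds, and it expected the step to release energy.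

To fix the convention, the level is ωB97M-V/def2-TZVP//B3LYP-D3(BJ)/def2-SVP in the gas phase and the energies are given in electronic energy, unless something else is named; a barrier is counted from the separated molecules. The answer to the question is a barrier in electronic energy above the separated molecules at ωB97M-V/def2-TZVP//B3LYP-D3(BJ)/def2-SVP in the gas phase that comes to 2.3 kcal/mol. The blind forecast of 11.0 kcal/mol for the barrier in electronic energy above the separated molecules at ωB97M-V/def2-TZVP//B3LYP-D3(BJ)/def2-SVP in the gas phase came out 8.7 kcal/mol too high.

Beside this value, the same saddle point carries other kinds of energy. Zero-point energy comes next, with a barrier in electronic energy with zero-point energy above the separated molecules at ωB97M-V/def2-TZVP//B3LYP-D3(BJ)/def2-SVP in the gas phase that comes to 4.6 kcal/mol. Enthalpy shows a barrier in enthalpy above the separated molecules at ωB97M-V/def2-TZVP//B3LYP-D3(BJ)/def2-SVP in the gas phase that comes to 3.8 kcal/mol. Free energy is the next kind, and here going from electronic energy to free energy (harmonic, 1 atm) at B3LYP-D3(BJ)/def2-SVP in the gas phase raises the barrier, counted from the separated molecules, by 16.4 kcal/mol. The corresponding figure is a barrier in free energy (harmonic, 1 atm) above the separated molecules at ωB97M-V/def2-TZVP//B3LYP-D3(BJ)/def2-SVP in the gas phase that comes to 18.7 kcal/mol. The treatment of low modes gives a barrier in free energy (low modes after Grimme, 1 atm) above the separated molecules at ωB97M-V/def2-TZVP//B3LYP-D3(BJ)/def2-SVP in the gas phase that comes to 19.3 kcal/mol.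

The standard state of a free energy says at which reference pressure or concentration each species is counted, and for dissolved molecules that reference is a fixed concentration. With that reference, the harmonic treatment gives a barrier in free energy (harmonic, 1 M) above the separated molecules at ωB97M-V/def2-TZVP//B3LYP-D3(BJ)/def2-SVP in the gas phase that comes to 16.8 kcal/mol. The low-mode treatment gives a barrier in free energy (low modes after Grimme, 1 M) above the separated molecules at ωB97M-V/def2-TZVP//B3LYP-D3(BJ)/def2-SVP in the gas phase that comes to 17.4 kcal/mol.

The step leads on to its product. The path shows a reaction energy in electronic energy between the minima at the two ends of the path at ωB97M-V/def2-TZVP//B3LYP-D3(BJ)/def2-SVP in the gas phase that comes to -14.9 kcal/mol. The step has a reaction energy in electronic energy between the minima at the two ends of the path at B3LYP-D3(BJ)/def2-SVP in the gas phase that comes to -14.3 kcal/mol. The reaction has a reaction energy in electronic energy between the separate, relaxed molecules of the two sides at ωB97M-V/def2-TZVP//B3LYP-D3(BJ)/def2-SVP in the gas phase that comes to -22.9 kcal/mol. The blind forecast of -22.0 kcal/mol for the reaction energy in electronic energy between the separate, relaxed molecules of the two sides at ωB97M-V/def2-TZVP//B3LYP-D3(BJ)/def2-SVP in the gas phase came out 0.9 kcal/mol too high, which counts as a hit.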